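We begin with the groups drawn on the reacting atoms: `C/[N+:8]([O-:4])=[CH:6]/c1ccccc1Cl.C/[CH:7]=[CH:9]\C=O>>C[N:8]1[O:4][C@@H:7](C)[C@@H:9](C=O)[C@@H:6]1c1ccccc1Cl`. On the left, C6 carries a hydrogen and a phenyl ring with a chlorine ortho to the point of attachment. N8 carries a methyl group and O4, with the formal positive charge on N8 and the formal negative charge on O4. In the partner, C9 carries the formyl group, C7 carries a methyl group, and a double bond joins the two.

As drawn, from left to right, this step is a 1,3-dipolar cycloaddition of a nitrone to an alkene.

On the right we find a ring of five atoms. C6-C9 forms and O4-C7 forms, while C6-N8 drops to a single bond and C9-C7 drops to a single bond. The saddle point we follow is endo, with the formyl group s-cis to the reacting C9-C7 double bond.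

What should the climb cost? The forecaster reasoned that the ortho-chloro group would twist the aryl ring and reduce conjugation in the dipole. It expected this to help the barrier. The forecaster judged that the aryl group on the nitrone carbon and the methyl group on the far alkene carbon would add some cost.

And what should the step release? The forecaster reasoned that trading the alkene pi bond and the formal nitrone double bond for two sigma bonds should release energy. It expected the lost conjugation of the formyl group with the alkene and the substituents on the new ring to trim that gain.

We need one convention before any energy. The setting, unless another is named: electronic energy, ωB97M-V/def2-TZVP//B3LYP-D3(BJ)/def2-SVP, the gas phase, with a barrier measured from the separated molecules.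

For the climb over the saddle point, the calculation arrives at a 7.7 kcal/mol barrier in electronic energy above the separated molecules at ωB97M-V/def2-TZVP//B3LYP-D3(BJ)/def2-SVP in the gas phase. The blind forecast of 16.0 kcal/mol for the barrier in electronic energy above the separated molecules at ωB97M-V/def2-TZVP//B3LYP-D3(BJ)/def2-SVP in the gas phase came out 8.3 kcal/mol too high.

Separated molecules are one possible start. The two partners can also sit together as a complex at the reactant end of the path. That start gives a 16.2 kcal/mol barrier in electronic energy above the complex of the two partners at ωB97M-V/def2-TZVP//B3LYP-D3(BJ)/def2-SVP in the gas phase. Now we look at the geometry's own level. Counted from the complex of the two partners the barrier in electronic energy at B3LYP-D3(BJ)/def2-SVP in the gas phase is 11.6 kcal/mol higher than counted from the separated molecules. The depth of the complex is no sharp number here: in a double-zeta basis close partners borrow each other's basis functions, and that lowers both the complex and the transition state by a few kcal/mol against the separated molecules.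

Next we hold the structures fixed and change the level. One set of structures, the saddle point and the minima on both sides as optimised at B3LYP-D3(BJ)/def2-SVP, gives a barrier in electronic energy above the separated molecules in the gas phase of 4.2 kcal/mol at B3LYP-D3(BJ)/def2-SVP, 4.0 kcal/mol at B3LYP-D3(BJ)/6-31G(d), 6.0 kcal/mol at M06-2X/6-311+G(d,p), 5.8 kcal/mol at ωB97X-D/def2-SVP and 7.7 kcal/mol at ωB97M-V/def2-TZVP. We take the shifts one at a time. From B3LYP-D3(BJ)/def2-SVP to B3LYP-D3(BJ)/6-31G(d)//B3LYP-D3(BJ)/def2-SVP the barrier, counted from the separated molecules, moves by 0.2 kcal/mol: the two values count as about the same; both barriers are in electronic energy in the gas phase. From B3LYP-D3(BJ)/def2-SVP to M06-2X/6-311+G(d,p)//B3LYP-D3(BJ)/def2-SVP the barrier, counted from the separated molecules, rises by 1.8 kcal/mol; both barriers are in electronic energy in the gas phase. From B3LYP-D3(BJ)/def2-SVP to ωB97X-D/def2-SVP//B3LYP-D3(BJ)/def2-SVP the barrier, counted from the separated molecules, rises by 1.6 kcal/mol; both barriers are in electronic energy in the gas phase.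

We leave the gas phase now, and the first continuum model gives this step a new climb: the barrier, counted from the separated molecules, rises by 1.8 kcal/mol on the way from the gas phase into a conductor-like polarizable continuum model of toluene, at B3LYP-D3(BJ)/def2-SVP, in electronic energy. With the second model of that medium, the barrier, counted from the separated molecules, rises by 2.7 kcal/mol on the way from the gas phase into the SMD (solvation model based on density) continuum model of toluene, at B3LYP-D3(BJ)/def2-SVP, in electronic energy. Then we change the medium, and the barrier, counted from the separated molecules, rises by 3.4 kcal/mol on the way from the gas phase into a conductor-like polarizable continuum model of acetonitrile, at B3LYP-D3(BJ)/def2-SVP, in electronic energy. Its companion model completes the set: the barrier, counted from the separated molecules, rises by 3.6 kcal/mol on the way from the gas phase into the SMD (solvation model based on density) continuum model of acetonitrile, at B3LYP-D3(BJ)/def2-SVP, in electronic energy.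

Where does the step lead? The path ends with a reaction energy that comes to -21.5 kcal/mol in electronic energy between the minima at the two ends of the path at ωB97M-V/def2-TZVP//B3LYP-D3(BJ)/def2-SVP in the gas phase. The geometry's own level shows a reaction energy that comes to -10.5 kcal/mol in electronic energy between the minima at the two ends of the path at B3LYP-D3(BJ)/def2-SVP in the gas phase. The free molecules show a reaction energy that comes to -31.9 kcal/mol in electronic energy between the separate, relaxed molecules of the two sides at ωB97M-V/def2-TZVP//B3LYP-D3(BJ)/def2-SVP in the gas phase. The blind forecast of -27.0 kcal/mol for the reaction energy in electronic energy between the separate, relaxed molecules of the two sides at ωB97M-V/def2-TZVP//B3LYP-D3(BJ)/def2-SVP in the gas phase came out 4.9 kcal/mol too high.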